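What the forecaster could see were the structures, the bonds that change, the level and the medium. What it could not see was any number of the calculation. The reaction as drawn is `Br[c:5]1o[cH:1][cH:9][cH:4]1.CO/[CH:7]=[CH:6]/C=O>>CO[C@@H:7]1[C@@:5]2(Br)O[C@H:1]([CH:9]=[CH:4]2)[C@H:6]1C=O`.

As drawn, from left to right, this step is a Diels-Alder reaction.

Partner A is `Br[c:5]1[cH:4][cH:9][cH:1]o1`, which bears C1, C4, C5 and C9, and partner B is `CO/[CH:7]=[CH:6]/C=O`, which bears C6 and C7.

What do the drawings themselves give? In partner A the bromine stands on C5, and C5 and C1 are the two carbons bound to the ring oxygen. In partner B the methoxy group stands on C7 and the formyl group on C6. Two bonds form, C5-C7 and C1-C6, and the ring oxygen ends up as the bridge between C1 and C5. In the product C4-C9 rises to a double bond, while C5-C4, C9-C1 and C7-C6 each drop to a single bond. The reacting atoms form a ring of six atoms at the transition state, which is exo and has the formyl group s-cis to the reacting C7-C6 double bond.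

How high should the barrier be? The forecaster reasoned that partner A must give up the special stabilization of its ring. It argued that the methoxy group on C7 would blunt the pull of the formyl group on C6. The forecaster expected the bromine on C5 to offer no electronic help. It concluded that nothing special would lower this path.

What should the two contacts look like at the transition state? The forecaster reasoned that C5-C7 would stay the longer contact because both of its carbons bear substituents. It expected C1-C6 to be the shorter one because C6 stands next to the formyl group and, it mistakenly thought, should carry the electron deficiency of partner B, whose electron-poor alkene carbon is in fact C7.

Where along the path should the transition state lie? The forecaster assumed that the step would release only a small amount of energy. It concluded that the transition state would sit centrally.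

Now the climb itself. What follows is electronic energy at ωB97M-V/def2-TZVP on geometries from B3LYP-D3(BJ)/def2-SVP in the gas phase, with each barrier counted from the separated molecules, wherever nothing else is named. The calculation gives a 25.6 kcal/mol barrier in electronic energy above the separated molecules at ωB97M-V/def2-TZVP//B3LYP-D3(BJ)/def2-SVP in the gas phase. The blind forecast of 24.0 kcal/mol for the barrier in electronic energy above the separated molecules at ωB97M-V/def2-TZVP//B3LYP-D3(BJ)/def2-SVP in the gas phase came out 1.6 kcal/mol too low, which counts as a hit. The step as a whole comes to a -7.2 kcal/mol reaction energy in electronic energy between the separate, relaxed molecules of the two sides at ωB97M-V/def2-TZVP//B3LYP-D3(BJ)/def2-SVP in the gas phase.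

Next, the contacts. The optimised saddle point has C5-C7 at 2.04 Å at the transition state. The forecast of 2.48 Å for C5-C7 came out 0.44 Å too long. For the second contact it has C1-C6 at 2.17 Å. The forecast of 2.12 Å for C1-C6 came out 0.05 Å too short, which counts as a hit. The finished bonds are C5-C7 at 1.58 Å at the product end of the path and C1-C6 at 1.57 Å.

How far have the bonds come at the saddle point? By bond order is meant the Wiberg bond order in the IAO basis, by charge the IAO charge, at B3LYP-D3(BJ)/def2-SVP. The two new contacts carry a bond order of 0.47 for C5-C7 at the transition state and a bond order of 0.40 for C1-C6. The ring of partner A has a bond order of 1.60 for C4-C9, a bond order of 1.21 for C5-C4 and a bond order of 1.26 for C9-C1. In partner B the computed structure has a bond order of 1.28 for C7-C6. Between the partners, partner A has given up 0.08 e of charge at the transition state, and partner B has taken up 0.08 e of charge at the transition state. C5-C7 has made 51% of its change in bond order at the transition state, and C1-C6 has made 42% of its change in bond order. On average the two forming bonds stand at 47% of their change in bond order, with a synchronicity of 0.90 at the transition state. Along the path the bonds change in one stage. The blind forecast that the transition state would be central holds: this is a central transition state.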